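`C[Si-:2](C)[S@H+:3]c1cccc(C(F)(F)F)c1`

Notes to self: one saddle point, one set of structures, several levels.

Start with the drawing. Si2 carries two methyl groups and a formal negative charge. Bonded to it is S3, with a formal positive charge, and S3 holds H3 and a benzene ring that has a trifluoromethyl group meta to the sulfur. The reaction as drawn: `C[Si-:2](C)[S@H+:3]c1cccc(C(F)(F)F)c1>>C[SiH:2](C)[S:3]c1cccc(C(F)(F)F)c1`

Compare the two sides. On the left H3 sits on S3, and on the right it sits on Si2. So Si2-H3 forms and S3-H3 breaks, and both formal charges are gone on the right. The methyl groups stay on silicon, and the ring stays on sulfur.

The step drawn here, read from left to right, is a shift of a hydrogen from sulfur to silicon in the Lewis adduct of a silylene with a single thiol molecule, the second half of the insertion into the S-H bond, computed in the gas phase.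

The saddle point and the minima on both sides were optimised at B3LYP-D3(BJ)/def2-SVP. Every other level here is a single point on those same structures. That leaves three open questions. How high is the barrier for carrying H3 across from S3 to Si2? How far does that number differ when the geometries stay fixed and the level is swapped? And what separates the two ends of the path?

Here the level is B3LYP-D3(BJ)/def2-SVP in the gas phase, energies are told in electronic energy and a barrier is measured from the minimum at the reactant end of the path, save where something else is named.

Two other levels to go through. Take the one with the same functional and another basis set, then the one where functional and basis set are both swapped. For the basis set swap, in electronic energy in the gas phase, the change from B3LYP-D3(BJ)/def2-SVP to B3LYP-D3(BJ)/6-31G(d)//B3LYP-D3(BJ)/def2-SVP raises the barrier, counted from the minimum at the reactant end of the path, by 1.4 kcal/mol. Now the second swap. In electronic energy in the gas phase, the change from B3LYP-D3(BJ)/def2-SVP to ωB97M-V/def2-TZVP//B3LYP-D3(BJ)/def2-SVP raises the barrier, counted from the minimum at the reactant end of the path, by 5.0 kcal/mol.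

Next, the barriers themselves, with the geometry's own level in front and the others in the same order. One set of structures, the saddle point and the minima on both sides as optimised at B3LYP-D3(BJ)/def2-SVP, gives a barrier in electronic energy above the minimum at the reactant end of the path in the gas phase of 4.9 kcal/mol at B3LYP-D3(BJ)/def2-SVP, 6.3 kcal/mol at B3LYP-D3(BJ)/6-31G(d) and 9.9 kcal/mol at ωB97M-V/def2-TZVP.

Now the two ends of the path, taken level by level in that order. The starting entry is a reaction energy that comes to -56.9 kcal/mol between the minima at the two ends of the path, in electronic energy at B3LYP-D3(BJ)/def2-SVP in the gas phase. Swapping the basis set brings a reaction energy that comes to -59.0 kcal/mol between the minima at the two ends of the path, in electronic energy at B3LYP-D3(BJ)/6-31G(d)//B3LYP-D3(BJ)/def2-SVP in the gas phase. Then there is a reaction energy that comes to -59.1 kcal/mol between the minima at the two ends of the path, in electronic energy at ωB97M-V/def2-TZVP//B3LYP-D3(BJ)/def2-SVP in the gas phase.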